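What sits on the reacting atoms, before anything else is claimed? The drawing is `CCC[C@@:1](C(C)C)([C:9](=[O:8])[O-:10])[N+:2](=[O:6])[O-:7]>>CCC/[C:1](C(C)C)=[N+:2](\[O-:6])[O-:7].[C:9](=[O:8])=[O:10]`. C1 carries four groups: a propyl group, an isopropyl group, the nitro group through N2, and the carboxylate through C9. C9 bears O8 and O10, and the negative charge stands on O10. N2 carries a positive charge, and O7 a negative one. The step drawn here, read from left to right, is a loss of carbon dioxide from a nitroacetate anion.

What must change between the two sides? C9-C1 breaks. O10-C9 rises to a double bond. The carbon dioxide on the right, `O=C=O`, is one product. C1-N2 rises to a double bond and N2-O6 drops to a single bond. The other product, `CCC[C:1](C(C)C)=[N+:2]([O-:6])[O-:7]`, carries a negative charge on O6 and on O7.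

What should that cost, judged from the structures alone? The forecaster reasoned that the nitro group would be a strong acceptor for the electron pair left at C1. It reasoned that delocalization onto two oxygens would make carbanion character at C1 cheap in the transition state. The forecaster judged that this would keep the barrier down. And the overall balance? The forecaster reasoned that exchanging one single bond for carbon dioxide and a delocalized nitronate would release energy, and that the lost bond would keep the release small.

What has to be fixed before any number means anything? Here the level is ωB97M-V/def2-TZVP//B3LYP-D3(BJ)/ma-def2-SVP (with p functions on hydrogen) in a conductor-like polarizable continuum model of water, energies are told in electronic energy and a barrier is measured from the reactant at its lowest located minimum, save where something else is named; the geometries were optimised in that medium too.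

How high is the saddle point, then? The calculation finds a barrier of 16.6 kcal/mol at ωB97M-V/def2-TZVP//B3LYP-D3(BJ)/ma-def2-SVP (with p functions on hydrogen) in a conductor-like polarizable continuum model of water, in electronic energy, above the reactant at its lowest located minimum. The blind forecast of 22.0 kcal/mol for the barrier in electronic energy above the reactant at its lowest located minimum at ωB97M-V/def2-TZVP//B3LYP-D3(BJ)/ma-def2-SVP (with p functions on hydrogen) in a conductor-like polarizable continuum model of water was 5.4 kcal/mol too high.

Is that bare figure the whole answer? Zero-point energy is the vibrational energy that a molecule keeps even in its lowest state. Once it enters, the climb stands at a barrier of 14.7 kcal/mol at ωB97M-V/def2-TZVP//B3LYP-D3(BJ)/ma-def2-SVP (with p functions on hydrogen) in a conductor-like polarizable continuum model of water, in electronic energy with zero-point energy, above the reactant at its lowest located minimum. Enthalpy comes next, with a barrier of 14.9 kcal/mol at ωB97M-V/def2-TZVP//B3LYP-D3(BJ)/ma-def2-SVP (with p functions on hydrogen) in a conductor-like polarizable continuum model of water, in enthalpy, above the reactant at its lowest located minimum. What does free energy say? It brings a barrier of 14.9 kcal/mol at ωB97M-V/def2-TZVP//B3LYP-D3(BJ)/ma-def2-SVP (with p functions on hydrogen) in a conductor-like polarizable continuum model of water, in free energy (harmonic, 1 atm), above the reactant at its lowest located minimum. And how are the low modes handled? Their treatment after Grimme brings a barrier of 14.6 kcal/mol at ωB97M-V/def2-TZVP//B3LYP-D3(BJ)/ma-def2-SVP (with p functions on hydrogen) in a conductor-like polarizable continuum model of water, in free energy (low modes after Grimme, 1 atm), above the reactant at its lowest located minimum. Does the standard state matter? The harmonic count at the other standard state stands at a barrier of 14.9 kcal/mol at ωB97M-V/def2-TZVP//B3LYP-D3(BJ)/ma-def2-SVP (with p functions on hydrogen) in a conductor-like polarizable continuum model of water, in free energy (harmonic, 1 M), above the reactant at its lowest located minimum. The Grimme count there comes to a barrier of 14.6 kcal/mol at ωB97M-V/def2-TZVP//B3LYP-D3(BJ)/ma-def2-SVP (with p functions on hydrogen) in a conductor-like polarizable continuum model of water, in free energy (low modes after Grimme, 1 M), above the reactant at its lowest located minimum.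

From where is the climb counted? The minimum at the reactant end of the path is a starting point of its own. Counted from there, the step has a barrier of 16.6 kcal/mol at ωB97M-V/def2-TZVP//B3LYP-D3(BJ)/ma-def2-SVP (with p functions on hydrogen) in a conductor-like polarizable continuum model of water, in electronic energy, above the minimum at the reactant end of the path.

Where does the step lead? The step has a 9.5 kcal/mol reaction energy at ωB97M-V/def2-TZVP//B3LYP-D3(BJ)/ma-def2-SVP (with p functions on hydrogen) in a conductor-like polarizable continuum model of water, in electronic energy, between the minima at the two ends of the path. The path also carries a 6.8 kcal/mol reaction energy at B3LYP-D3(BJ)/ma-def2-SVP (with p functions on hydrogen) in a conductor-like polarizable continuum model of water, in electronic energy, between the minima at the two ends of the path. The calculation adds a 12.7 kcal/mol reaction energy at ωB97M-V/def2-TZVP//B3LYP-D3(BJ)/ma-def2-SVP (with p functions on hydrogen) in a conductor-like polarizable continuum model of water, in electronic energy, between the separate, relaxed molecules of the two sides. The blind forecast of -6.0 kcal/mol for the reaction energy in electronic energy between the separate, relaxed molecules of the two sides at ωB97M-V/def2-TZVP//B3LYP-D3(BJ)/ma-def2-SVP (with p functions on hydrogen) in a conductor-like polarizable continuum model of water was 18.7 kcal/mol too low.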